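Note to self, start at the reacting atoms as drawn in `COC(=O)[C@:4]12C[C@](C)(C(F)(F)F)[C@H:8]([CH:2]=[CH:3]1)[O:6][C:9]2=O>>COC(=O)[C:4]1=[CH:3][CH:2]=[CH:8][C@@](C)(C(F)(F)F)C1.O=[C:9]=[O:6]`: C4 carries the methyl ester group, C8 carries one hydrogen, and right next to C8 stands the quaternary carbon with its methyl and trifluoromethyl groups.

The step drawn here, read from left to right, is a retro-Diels-Alder loss of carbon dioxide from the bicyclic adduct of a 2-pyrone and an alkene.

Left side, one molecule: a bicycle with three bridges of two atoms each running between the bridgeheads C4 and C8. One bridge is the lactone link, C9 with its carbonyl oxygen plus O6. One is the alkene, C3 and C2. The third is saturated: a methylene on the C4 end and the quaternary carbon on the C8 end. Right side, two molecules: a six-membered carbocycle holding a conjugated diene that runs from C4 through C3 and C2 to C8, and carbon dioxide, made of C9, O6 and the old carbonyl oxygen. Two bonds break: C4-C9 and C8-O6. Nothing new links atoms that were unbonded on the left; the changes on the product side are all between atoms already joined. O6-C9 rises to a double bond. In the ring, C4-C3 rises to a double bond, C2-C8 rises to a double bond, and C3-C2 drops to a single bond. The ester group ends up on one terminus of the diene, C4, and the other terminus, C8, keeps its hydrogen. C4 and C8 are stereocentres on the left and carry a double bond each on the right.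

Geometries, harmonic frequencies and energies are all computed at B3LYP-D3(BJ)/def2-SVP in the gas phase; throughout this class one molecule becomes two; for both reaction energies the reactant side's energy is taken off the product side's: a difference between the separate, relaxed molecules of the two sides; free energies are for ideal gases at 298.15 K, each species at 1 atm. A correction of -14.8 kcal/mol leads from this step's reaction energy of -10.8 kcal/mol in electronic energy to -25.6 kcal/mol in free energy. By itself the entropy term is -13.0 kcal/mol: each of the two products has translation and rotation of its own, where the one reactant had a single share; the rest of the correction, -1.8 kcal/mol, is zero-point energy and thermal enthalpy. Class aside, over 8,144 computed steps in which one molecule becomes two, none larger than 24 non-hydrogen atoms, the middle one of the corrections is -15.1 kcal/mol; four in five stay between -17.1 kcal/mol and -13.3 kcal/mol; so a step of no known class is estimated by its electronic reaction energy less 15.1 kcal/mol, with 2.0 kcal/mol as the margin. That margin comes from the steps counted, most of which lose a small molecule, and does not hold for every class: many steps that split a molecule take off about 18 kcal/mol. In this class by itself 384 steps are counted: a median correction of -15.2 kcal/mol, with four in five from -15.6 kcal/mol to -14.8 kcal/mol; the step told here stands at the upper end of that range. With the class known, take 15.2 kcal/mol off a further step's electronic reaction energy to get the one in free energy, with a margin of 0.4 kcal/mol (how far that range reaches from its median); such a margin covers the correction alone and says nothing of how accurate either reaction energy is. For this step the count of molecules alone leads to -25.9 kcal/mol, the calculation to -25.6 kcal/mol: a gap of 0.3 kcal/mol, inside the count's margin of 2.0 kcal/mol. The class's rule yields -10.8 kcal/mol less 15.2 kcal/mol, that is -26.0 kcal/mol, and leaves 0.4 kcal/mol to the computed -25.6 kcal/mol: inside the class's margin of 0.4 kcal/mol; here the coarser rule comes nearer.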